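`C/[N:9]=[C:6](\C)[O:4][c:5]1ccccc1Br>>C[N:9]([C:6](C)=[O:4])[c:5]1ccccc1Br`

`CCC(=O)c1cccc[c:5]1[O:4]/[C:6](C)=[N:9]/C>>CCC(=O)c1cccc[c:5]1[N:9](C)[C:6](C)=[O:4]`

As drawn, from left to right, either reaction is a Chapman rearrangement.

The one change between the two structures lies on the benzene ring: where the bromo member carries a bromine atom, the propanoyl member carries a propanoyl group, a three-carbon chain joined to the ring through its carbonyl carbon. Each reactant is an aryl imidate. The ring carbon C5 is bonded to O4, O4 is bonded to C6, and C6 carries a methyl group and a double bond to N9, which bears a methyl group of its own. The labelled atoms thus form a chain with C5 and N9 at its two ends. In both reactions C5-N9 forms and C5-O4 breaks. C6-N9 drops to a single bond, and O4-C6 rises to a double bond. The changed group stands on none of these four atoms. It sits on the ring carbon directly bonded to C5, the atom that exchanges O4 for N9, and this places it next to a reacting atom in both members. The products are tertiary amides: N9 holds the aryl ring, its methyl group and an acetyl group whose carbonyl is C6 and O4. In each product the bromine atom or the propanoyl group remains on the ring carbon next to C5.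

No lower barrier is named where the two lie within 1.0 kcal/mol; all barriers here are electronic energies from one level, B3LYP-D3(BJ)/def2-SVP; both media use one set of geometries, optimised in the gas phase; the zero of both barriers is the reactant at its lowest located minimum.

For the bromo member the barrier in the gas phase is 38.6 kcal/mol, for the propanoyl member it is 33.7 kcal/mol; the propanoyl member's is the lower by 4.9 kcal/mol.

The bromo member's barrier stands at 36.5 kcal/mol and the propanoyl member's at 33.2 kcal/mol in a conductor-like polarizable continuum model of acetonitrile, a gap of 3.3 kcal/mol with the propanoyl member as the lower.

With the change of medium the bromo member's barrier moves by -2.1 kcal/mol and the propanoyl member's by -0.5 kcal/mol; with its sign, as the propanoyl member's barrier less the bromo member's, the gap reads -4.9 kcal/mol and then -3.3 kcal/mol: a move of 1.6 kcal/mol.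

With 178 pairs of 132 reactions of this class counted, barriers move by 2.1 kcal/mol in the median, gaps by 0.7 kcal/mol, each taken without its sign; in eight of ten pairs the gap moves by 1.6 kcal/mol at most; of the 99 pairs whose gap is called in the gas phase, the order in the conductor-like model of acetonitrile is the same in 77, the reverse in none and too close to call in 22; this pair is among those counted.

As for a further pair of this class, what the gap is in the gas phase serves as the estimate in the conductor-like model of acetonitrile, and eight of ten stay within 1.6 kcal/mol of that; against a gap's 0.7 kcal/mol, a barrier's own median move is 2.1 kcal/mol: twice as much or more; what is counted is what the change of medium does to a pair's gap, not the error of the continuum model.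

This pair's own move of the gap, 1.6 kcal/mol, lies within the 1.6 kcal/mol that covers eight cases of ten; the propanoyl member has the lower barrier in the gas phase and in the conductor-like model of acetonitrile alike: the order holds.

How often such an estimate holds was counted on some computed cases of the class; for further cases it may hold less often.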